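`CC(=O)[N-:5]/[N+:2](C)=[N:3]/C.C[C:7]#[C:6]CC#N>>CC(=O)[N:5]1[N:2](C)[N:3](C)[C:7](C)=[C:6]1CC#N`

`C/[N:3]=[N+:2](\C)[N-:5]C(=O)C(F)(F)F.C[C:7]#[C:6]CC#N>>C[N:3]1[N:2](C)[N:5](C(=O)C(F)(F)F)[C:6](CC#N)=[C:7]1C`

Each of the two reactions drawn here, read from left to right, is a 1,3-dipolar cycloaddition of an azimine to an alkyne.

The two structures differ at one position, the group on N5: an acetyl group in the acetyl member and a trifluoroacetyl group in the trifluoroacetyl member, where three fluorine atoms stand in place of the three hydrogens of the acetyl methyl group. The carbonyl carbon of that group is bonded directly to N5, an atom that gains a bond in the reaction, and the fluorine atoms stand on the carbon beyond it. Everything else is common to both members. The azimine is an open chain of three nitrogens: N3 carries a methyl group and is double-bonded to N2, N2 carries a methyl group and a formal positive charge, and N5, singly bonded to N2, carries a formal negative charge. The alkyne partner is one and the same molecule in both reactions: its triple bond C7-C6 has a methyl group on C7 and a cyanomethyl group on C6. Two bonds form, N3-C7 and N5-C6, and no bond breaks as drawn. N3-N2 drops to a single bond, and C7-C6 is left as a double bond. Each product is a neutral ring of five atoms, three nitrogens in a row and two carbons, with the acyl group on N5, a methyl group each on N2 and N3, the cyanomethyl group on C6 and the methyl group on C7.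

For either member a barrier is the height above the separated molecules; a gap is called only where it is larger than 1.0 kcal/mol; the geometries come from B3LYP-D3(BJ)/def2-SVP for both kinds of energy, the harmonic frequencies from the same level; the barriers are given at B3LYP-D3(BJ)/def2-SVP, in the gas phase, all of them; to get the zero-point-corrected energy, the harmonic vibrations' zero-point energy is added to the electronic energy.

For the acetyl member the barrier in electronic energy is 2.5 kcal/mol, for the trifluoroacetyl member it is 3.9 kcal/mol; between the two lies a gap of 1.4 kcal/mol, the acetyl member being the lower.

In the zero-point-corrected energy one finds a barrier of 3.9 kcal/mol for the acetyl member and of 5.1 kcal/mol for the trifluoroacetyl member: the two lie 1.2 kcal/mol apart, and the acetyl member has the lower barrier.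

The acetyl member's barrier moves by +1.4 kcal/mol from electronic energy to the zero-point-corrected energy, the trifluoroacetyl member's by +1.2 kcal/mol; the trifluoroacetyl member's barrier less the acetyl member's makes a gap of +1.4 kcal/mol before the change and of +1.2 kcal/mol after, a move of 0.2 kcal/mol.

Across 532 counted pairs of 359 reactions in this class, a single barrier moves by a median of 0.9 kcal/mol, the gap of a pair by a median of 0.2 kcal/mol, signs left aside; eight of ten gaps stay within 0.3 kcal/mol; the order that is called in electronic energy, in 355 pairs, stands in the zero-point-corrected energy in 342, is turned round in none and is too close to call in 13; this pair is among those counted.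

Where a further pair of the class comes in, what the gap is in electronic energy serves as the estimate in the zero-point-corrected energy, and eight of ten stay within 0.3 kcal/mol of that; the barriers themselves move at least twice as far: 0.9 kcal/mol in the median against 0.2 kcal/mol; how true the harmonic treatment is lies outside these numbers.

Here the gap moves by 0.2 kcal/mol, which is within the allowance of 0.3 kcal/mol; the acetyl member has the lower barrier in electronic energy and in the zero-point-corrected energy alike: the order holds.

How often such an estimate holds was counted on some computed cases of the class; for further cases it may hold less often.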